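Take two molecules, `C1CC1[C:6]#[CH:8]` and `C[S:2][OH:5]`, and you have the starting point of both paths we follow today. Read them with me. In the alkyne, a three-membered ring is attached to C6, and C8 is the terminal carbon, carrying a hydrogen of its own. In its partner, S2 carries a methyl group and O5, and O5 carries H5.

What can these two do? S2 can bond to either alkyne carbon, and H5 then moves from O5 to the other one. Here is one way: `C1CC1[C:6]#[CH:8].C[S:2][OH:5]>>C[S@@:2]([C:6](C1CC1)=[CH2:8])=[O:5]`. C6-S2 forms, C8-H5 forms and O5-H5 breaks, and you arrive at `[CH2:8]=[C:6](C1CC1)[S@:2](C)=[O:5]`, with S2 on the ring-bearing carbon. Here is the other way: `C1CC1[C:6]#[CH:8].C[S:2][OH:5]>>C[S@@:2](/[CH:8]=[CH:6]/C1CC1)=[O:5]`. C8-S2 forms, C6-H5 forms and O5-H5 breaks, and you arrive at `C[S@:2](=[O:5])/[CH:8]=[CH:6]/C1CC1`, with S2 on the terminal carbon. Count the changes: each path makes two bonds and breaks one, all in the same step as drawn. In both products the triple bond of the alkyne has become a double bond, and the sulfur holds its oxygen by a double bond. The two paths differ in one thing: which alkyne carbon takes the sulfur and which takes the hydrogen.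

That leaves you with three open questions. How far have the changing bonds come at each transition state? How high is each barrier? And what sets the two transition states apart?

One convention for the structural data: the bond orders are of Wiberg's kind, in the IAO basis and the charges are IAO charges, at B3LYP-D3(BJ)/def2-SVP. Now go to the path that sends S2 to C6. The saddle point there shows 1.44 Å for C8-H5 and 2.40 Å for C6-S2 and 1.17 Å for O5-H5 at the transition state of the sulfur at more substituted carbon path. What about the hydrogen in transit? O5-H5 and C8-H5 are about equally far along at the transition state of the sulfur at more substituted carbon path.

Now take the path that sends S2 to C8. Its saddle point shows 1.47 Å for C6-H5 and 2.33 Å for C8-S2 and 1.15 Å for O5-H5 at the transition state of the sulfur at less substituted carbon path. And the hydrogen in transit here? O5-H5 and C6-H5 are about equally far along at the transition state of the sulfur at less substituted carbon path. Look at the oxygen end of the transfer on both paths: the two paths are about the same in the O5-H5 distance, the charge on O5 and the charge on H5, all at the transition state. You can leave that end aside from here on and spend your attention on the carbons and the sulfur.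

How high are these two saddle points, then? Both paths leave from the same pair of molecules, and that gives you one shared starting line. For the energies from here on, the setting, unless another is named: electronic energy, ωB97M-V/def2-TZVP//B3LYP-D3(BJ)/def2-SVP, the gas phase, with a barrier measured from the separated molecules. The calculation compares the two directly: going from the sulfur at more substituted carbon path to the sulfur at less substituted carbon path raises the barrier in electronic energy above the separated molecules at ωB97M-V/def2-TZVP//B3LYP-D3(BJ)/def2-SVP in the gas phase by 1.8 kcal/mol, from 12.7 kcal/mol to 14.5 kcal/mol. On these two barriers, the sulfur at more substituted carbon path is favoured over the sulfur at less substituted carbon path, of the paths computed.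

What about the two products? The reaction energy in electronic energy between the separate, relaxed molecules of the two sides at ωB97M-V/def2-TZVP//B3LYP-D3(BJ)/def2-SVP in the gas phase on the sulfur at more substituted carbon path, -31.1 kcal/mol, and that on the sulfur at less substituted carbon path, -31.6 kcal/mol, are about the same.

Now to the third question, one point at a time. Where does each saddle point stand along its path? The transition state of the sulfur at more substituted carbon path is central, and the transition state of the sulfur at less substituted carbon path is early.

Next, the two alkyne carbons. The path sending S2 to C6 has a charge of -0.36 e on C8 at the transition state of the sulfur at more substituted carbon path and a charge of -0.02 e on C6. The path sending S2 to C8 has a charge of -0.17 e on C6 at the transition state of the sulfur at less substituted carbon path and a charge of -0.23 e on C8.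

And at the sulfur? The charge on S2 at the transition state of the sulfur at less substituted carbon path, 0.64 e, is more positive than that at the transition state of the sulfur at more substituted carbon path, 0.60 e.

Here is one further pair of barriers for you to set beside the gap you have already seen. What does the method that supplied the geometries give? The barrier in electronic energy above the separated molecules at B3LYP-D3(BJ)/def2-SVP in the gas phase on the sulfur at less substituted carbon path, 8.9 kcal/mol, is higher than that on the sulfur at more substituted carbon path, 6.8 kcal/mol.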